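Question: for the step drawn here, `C/[CH:4]=[N+:8](/C)[O-:3].CN(C)[C:1]#[C:9]C>>CN(C)[C:1]1=[C:9](C)[C@@H:4](C)[N:8](C)[O:3]1`, how high is the barrier at each of three levels of theory, all taken on a single set of optimised structures?

Answer: C4 carries a methyl group and a hydrogen and is drawn doubly bonded to N8. N8 carries a methyl group and the formally negative O3, and bears the formal positive charge itself. On the other partner, C1 carries a dimethylamino group and C9 carries a methyl group, and the two are joined by a triple bond. As drawn, from left to right, this step is a 1,3-dipolar cycloaddition of a nitrone to an alkyne. Two bonds form, C4-C9 and O3-C1. C4-N8 drops to a single bond, and C9-C1 is drawn triple on the left and double on the right. The product holds a ring of five atoms, with a dimethylamino group on C1 and a methyl group on each of C9, C4 and N8. In the calculation, the reacting atoms at the saddle point form a ring of five atoms.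

The saddle point and the minima on both sides were optimised at B3LYP-D3(BJ)/def2-SVP, and every other level is a single point on those structures. How high is the barrier at the geometry's own level, what do the two other levels give, and how far does each lie from the first? Unless something else is named, barriers are counted from the complex of the two partners and given in electronic energy, in the gas phase, at B3LYP-D3(BJ)/def2-SVP.

For the geometry's own level, the calculation finds a barrier that comes to 18.2 kcal/mol in electronic energy above the complex of the two partners at B3LYP-D3(BJ)/def2-SVP in the gas phase. The single point on the same basis set yields a barrier that comes to 20.3 kcal/mol in electronic energy above the complex of the two partners at B3LYP/def2-SVP//B3LYP-D3(BJ)/def2-SVP in the gas phase. The single point on the other basis set yields a barrier that comes to 16.7 kcal/mol in electronic energy above the complex of the two partners at B3LYP-D3(BJ)/6-31G(d)//B3LYP-D3(BJ)/def2-SVP in the gas phase.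

What of the two ends of the path? The step comes with a reaction energy of -40.1 kcal/mol in electronic energy between the minima at the two ends of the path at B3LYP-D3(BJ)/def2-SVP in the gas phase. The next single point gives a reaction energy of -38.5 kcal/mol in electronic energy between the minima at the two ends of the path at B3LYP/def2-SVP//B3LYP-D3(BJ)/def2-SVP in the gas phase. The remaining one gives a reaction energy of -42.1 kcal/mol in electronic energy between the minima at the two ends of the path at B3LYP-D3(BJ)/6-31G(d)//B3LYP-D3(BJ)/def2-SVP in the gas phase.

Now the shifts of the barrier, in the same order of levels. With B3LYP-D3(BJ)/def2-SVP as the reference, B3LYP/def2-SVP//B3LYP-D3(BJ)/def2-SVP gives a barrier, counted from the complex of the two partners, that is 2.1 kcal/mol higher, in electronic energy in the gas phase. For the other basis set, with B3LYP-D3(BJ)/def2-SVP as the reference, B3LYP-D3(BJ)/6-31G(d)//B3LYP-D3(BJ)/def2-SVP gives a barrier, counted from the complex of the two partners, that is 1.5 kcal/mol lower, in electronic energy in the gas phase.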